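`C1CC1/[CH:9]=[CH:7]/[CH:1]=[CH2:2].O=C[C:6](Br)=[CH2:8]`

Look at the ring of atoms in which the bonds change: C2, C1, C7, C9, C8 and C6, six reacting atoms closed into a ring at the saddle point. Where do they come from? Four belong to the diene `C1CC1/[CH:9]=[CH:7]/[CH:1]=[CH2:2]`, which carries a cyclopropyl group on C9. The other two belong to `O=C[C:6](Br)=[CH2:8]`, where C6 bears both the bromine and the aldehyde group and C8 is a methylene end. Which bonds must be made? C2-C6 forms and C9-C8 forms. Inside the diene, C2-C1 drops to a single bond, C7-C9 drops to a single bond, and C1-C7 rises to a double bond. In the other molecule, C6-C8 drops to a single bond. What you get is `O=C[C@]1(Br)CC=C[C@@H](C2CC2)C1`, a cyclohexene with bromine and aldehyde on one carbon. The saddle point has the diene s-cis and is the exo one.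

The saddle point and the minima on both sides were optimised at B3LYP-D3(BJ)/def2-SVP; the other levels are single points on those geometries. Now you can put the questions. How high is the barrier at each level? And how does each one stand against the geometry's own level?

A convention before any energy: barriers are counted from the separated molecules; unless something else is named they are given in electronic energy, in the gas phase, at B3LYP-D3(BJ)/def2-SVP. With that fixed, the optimisation level itself yields a 10.2 kcal/mol barrier in electronic energy above the separated molecules at B3LYP-D3(BJ)/def2-SVP in the gas phase. What if you take the same level and leave out the dispersion term? On the same geometries you obtain a 21.6 kcal/mol barrier in electronic energy above the separated molecules at B3LYP/def2-SVP//B3LYP-D3(BJ)/def2-SVP in the gas phase. What does the other basis set say? You find a 13.9 kcal/mol barrier in electronic energy above the separated molecules at B3LYP-D3(BJ)/def2-TZVP//B3LYP-D3(BJ)/def2-SVP in the gas phase. And the remaining level? It comes out as a 13.9 kcal/mol barrier in electronic energy above the separated molecules at ωB97X-D/def2-SVP//B3LYP-D3(BJ)/def2-SVP in the gas phase.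

Next, the reaction energies, two of them. At the geometry's own level the calculation finds a reaction energy in electronic energy between the separate, relaxed molecules of the two sides at B3LYP-D3(BJ)/def2-SVP in the gas phase that comes to -45.1 kcal/mol. On the same geometries you also meet a reaction energy in electronic energy between the separate, relaxed molecules of the two sides at B3LYP-D3(BJ)/def2-TZVP//B3LYP-D3(BJ)/def2-SVP in the gas phase that comes to -37.5 kcal/mol.

Now the shifts, in the same order of levels. As for the dispersion term, at B3LYP-D3(BJ)/def2-SVP, in electronic energy, the D3(BJ) dispersion term lowers the barrier, counted from the separated molecules, by 11.4 kcal/mol. As for the basis set, in electronic energy in the gas phase, the change from B3LYP-D3(BJ)/def2-SVP to B3LYP-D3(BJ)/def2-TZVP//B3LYP-D3(BJ)/def2-SVP raises the barrier, counted from the separated molecules, by 3.7 kcal/mol. In electronic energy in the gas phase, the change from B3LYP-D3(BJ)/def2-SVP to ωB97X-D/def2-SVP//B3LYP-D3(BJ)/def2-SVP raises the barrier, counted from the separated molecules, by 3.7 kcal/mol. Outside that comparison, ωB97M-V/def2-TZVP, which benchmarks usually find more accurate, gives this step a barrier of 16.5 kcal/mol and a reaction energy of -47.2 kcal/mol on the same geometries.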